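`C/[N:3]=[CH:4]/[C:7](CC#N)=[C:8](C)[CH3:1]>>C[NH:3]/[CH:4]=[C:7](/CC#N)[C:8](C)=[CH2:1]`

`CC(C)[C:7](/[CH:4]=[N:3]/C)=[C:8](C)[CH3:1]>>CC(C)/[C:7](=[CH:4]/[NH:3]C)[C:8](C)=[CH2:1]`

The two reactions shown share their class: either one, taken from left to right as drawn, is a [1,5] sigmatropic shift of hydrogen from a methyl group, cis to the imine carbon and facing the lone pair of nitrogen, to the nitrogen of a 1-azadiene, giving a dienamine.

One group separates the two reactions: C7 bears a cyanomethyl group in the cyanomethyl member and an isopropyl group in the isopropyl member. In the cyanomethyl member it joins C7 through a methylene carbon that bears the cyano group; in the isopropyl member, through a carbon that bears two methyl groups. On the left of each arrow stands the azadiene, a chain running N3, C4, C7, C8, with C1 as a methyl carbon on C8 that carries H1. On the right stands the dienamine, with C1 as a methylene end and N3 as an amine nitrogen carrying the former H1. Between the two sides, alike in both members, the N3-H1 bond forms and the C1-H1 bond breaks. C1-C8 rises to a double bond, and so does C7-C4. C8-C7 drops to a single bond, and so does C4-N3. The changed group is attached to C7 on both sides. C7 is itself an atom whose bonds change, with C4 and C8 as its neighbours. C1 and N3, the two partners of H1, stand at the ends of the chain, further off from the group.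

Two reaction energies within 1.0 kcal/mol of each other are too close to call; otherwise the more negative one is named as the lower; for both members the reaction energy is taken between the reactant and the product, each at its lowest located minimum, right-hand side less left-hand side; the structures of reactants and products were optimised once, at B3LYP-D3(BJ)/def2-SVP, and both levels use them; what is compared throughout is the electronic reaction energy in the gas phase. For the reaction energy at B3LYP-D3(BJ)/def2-SVP the calculation returns 5.4 kcal/mol for the cyanomethyl member and 2.7 kcal/mol for the isopropyl member; the difference comes to 2.7 kcal/mol, and the lower value belongs to the isopropyl member. The reaction energies at B3LYP-D3(BJ)/def2-TZVP are 5.9 kcal/mol (the cyanomethyl member) and 2.6 kcal/mol (the isopropyl member), so that the isopropyl member lies 3.3 kcal/mol lower. On paper, the isopropyl member's reaction forwards and the cyanomethyl member's backwards add up to an exchange, whose energy is the isopropyl member's reaction energy less the cyanomethyl member's. Between B3LYP-D3(BJ)/def2-SVP and B3LYP-D3(BJ)/def2-TZVP the shifts in reaction energy are +0.5 kcal/mol for the cyanomethyl member, -0.1 kcal/mol for the isopropyl member; the difference reads -2.7 kcal/mol at B3LYP-D3(BJ)/def2-SVP and -3.3 kcal/mol at B3LYP-D3(BJ)/def2-TZVP and so changes by 0.6 kcal/mol. For this class the count runs over 57 pairs, which draw on 46 reactions: the median shift of a reaction energy is 0.3 kcal/mol in size, the median change of a difference 0.2 kcal/mol; eight in ten differences change by 0.8 kcal/mol or less; for the 50 pairs that can be ranked at B3LYP-D3(BJ)/def2-SVP, the ranking at B3LYP-D3(BJ)/def2-TZVP is the same in 46, reversed in none and too close to call in 4; this pair is part of that count. If the pair is a new one of this class, the difference at B3LYP-D3(BJ)/def2-SVP serves as the estimate at B3LYP-D3(BJ)/def2-TZVP, to within 0.8 kcal/mol eight times out of ten; in 46 of the 50 ranked pairs the lower member stays the same; for a single reaction energy the median shift is 0.3 kcal/mol, above the difference's 0.2 kcal/mol yet under two times that; agreement between the two settings is counted; the accuracy of either level is a separate matter. Held against that rule, this pair's difference changes by 0.6 kcal/mol, within the rule's 0.8 kcal/mol; the ranking is the same both times: the isopropyl member lies lower at B3LYP-D3(BJ)/def2-SVP and at B3LYP-D3(BJ)/def2-TZVP.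

How often such an estimate holds was counted on some computed cases of the class; for further cases it may hold less often.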